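Drawn as `CO[C:2]1=[C:3](C(F)(F)F)[C@H:8]2CC[C@@H:7]1[C:9]2=[O:4]>>CO[C:2]1=[CH:7]CC[CH:8]=[C:3]1C(F)(F)F.[C-:9]#[O+:4]`, the reactant carries a methoxy group on C2 and a trifluoromethyl group on C3, the two carbons joined by the ring double bond, and each of these carbons is bonded to a bridgehead: C2 to C7, C3 to C8. The step drawn here, read from left to right, is a cheletropic loss of carbon monoxide from a cyclic ketone to a diene. The reactant `CO[C:2]1=[C:3](C(F)(F)F)[C@H:8]2CC[C@@H:7]1[C:9]2=[O:4]` is a bridged bicyclic ketone. Its six-membered carbocycle runs through C2, C3, C8, two methylene groups and C7, and C9 spans the bridgeheads C7 and C8 as a one-carbon bridge that bears the doubly bonded O4. Each bridgehead bears one hydrogen atom and is bonded to one methylene group, to C9 and to one carbon of the ring double bond. Both bridgeheads are stereocentres as drawn. C9 is bonded only to C7, C8 and O4, and the two methylene groups carry no substituent and take part in none of the bond changes as drawn.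

Two bonds break in this step: C8-C9 and C7-C9. These two breaks release C9 and O4 as a separate molecule, carbon monoxide `[C-:9]#[O+:4]`, and C9-O4 rises to a triple bond. Within the six-membered ring, C8-C3 rises to a double bond, C2-C7 rises to a double bond, and C3-C2 drops to a single bond. No bond forms between atoms that are unbonded in the reactant. What is new in the diene `CO[C:2]1=[CH:7]CC[CH:8]=[C:3]1C(F)(F)F` is its pair of ring double bonds, linked through C2 and C3, and C7 and C8 are now doubly bonded ring carbons bearing one hydrogen atom each.

B3LYP-D3(BJ)/def2-SVP, gas phase, for energies, geometries and harmonic frequencies alike; in this class one molecule passes through the saddle point, and both barriers count from the reactant at its lowest located minimum. Vibrations keep half a quantum each even at absolute zero: the zero-point energy; its change on the way to the saddle point goes into the barrier. In electronic energy 34.1 kcal/mol, with zero-point energy 31.6 kcal/mol: this reaction's correction comes to -2.5 kcal/mol. 383 reactions counted for the class: a median correction of -2.5 kcal/mol, four in five between -2.8 kcal/mol and -2.3 kcal/mol. Among these reactions a correction of -2.5 kcal/mol brought the electronic barrier to the one with zero-point energy, within a margin of 0.3 kcal/mol, in at least four cases in five. Here: 31.6 kcal/mol with the median correction, 31.6 kcal/mol by the calculation: 0.0 kcal/mol apart, inside the margin.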